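I start with what is drawn. The ring `O=c1o[cH:1][cH:3][cH:8][cH:9]1` has C1 beside the ring oxygen and C9 beside the carbonyl carbon. The alkene `C1CC1[CH:2]=[CH2:4]` has a cyclopropyl group on C2 and a plain methylene end at C4. The second alkene, `CCS[CH:2]=[CH2:4]`, has an ethylthio group on that same C2, and nothing else is changed. I write the step out once for the cyclopropyl member: `O=c1o[cH:1][cH:3][cH:8][cH:9]1.C1CC1[CH:2]=[CH2:4]>>O=C1O[C@@H:1]2[CH:3]=[CH:8][C@H:9]1[C@@H:2](C1CC1)[CH2:4]2`. Two bonds form, C9-C2 and C1-C4. That settles my opening point. The varied group stands directly on an atom that takes a new bond.

What should such a group do? The forecaster reasoned that the ring would act as an electron-poor diene. It expected the alkene to supply the filled orbital. The forecaster argued that the barrier would depend on how far the group on C2 pushes that orbital up. It thought the sulfur lone pair would be a strong donor. It expected the cyclopropyl ring to be a weak donor through its bent bonds. The forecaster concluded that the ethylthio member would have the clearly lower barrier. It guessed a definite size for the gap as well.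

Unless the sentence names something else, read every energy as electronic energy at ωB97M-V/def2-TZVP on geometries from B3LYP-D3(BJ)/def2-SVP in the gas phase and every barrier as measured from the separated molecules. On the order of the two members, the blind forecast that the ethylthio member would have the lower barrier holds: the barrier in electronic energy above the separated molecules at ωB97M-V/def2-TZVP//B3LYP-D3(BJ)/def2-SVP in the gas phase for the cyclopropyl member, 20.4 kcal/mol, is higher than that for the ethylthio member, 18.7 kcal/mol. As for the size of the gap, the blind forecast of 5.0 kcal/mol for the gap by which the ethylthio member would lie below the other, both barriers taken in electronic energy above the separated molecules at ωB97M-V/def2-TZVP//B3LYP-D3(BJ)/def2-SVP in the gas phase, came out 3.3 kcal/mol too large.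

I pin the difference down before going on. Set the two groups on C2 side by side and the barrier in electronic energy above the separated molecules at ωB97M-V/def2-TZVP//B3LYP-D3(BJ)/def2-SVP in the gas phase of the ethylthio member lies 1.7 kcal/mol below that of the cyclopropyl member.

Next I look at each transition state. The group stands on C2. The next bond to ask about is C9-C2. C9-C2 at the transition state of the ethylthio member, 2.73 Å, is longer than that bond at the transition state of the cyclopropyl member, 2.36 Å. The other new bond is C1-C4. C1-C4 at the transition state of the cyclopropyl member, 2.08 Å, is longer than that bond at the transition state of the ethylthio member, 1.90 Å.

A distance is one measure, and I want a second one. By bond order is meant the Wiberg bond order in the IAO basis, at B3LYP-D3(BJ)/def2-SVP. I take C9-C2 again. The share of its change in bond order that C9-C2 has made at the transition state of the ethylthio member, 21%, is smaller than that at the transition state of the cyclopropyl member, 33%. Then C1-C4. The share of its change in bond order that C1-C4 has made at the transition state of the cyclopropyl member, 46%, is smaller than that at the transition state of the ethylthio member, 56%.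

Now each structure alone. I compare the two distances in the cyclopropyl member. C9-C2 at the transition state of the cyclopropyl member, 2.36 Å, is longer than C1-C4, 2.08 Å. I make the same comparison in the ethylthio member. C9-C2 at the transition state of the ethylthio member, 2.73 Å, is longer than C1-C4, 1.90 Å. I add what the bond orders say there. At the transition state of the ethylthio member, C9-C2 is less advanced than C1-C4.

Where on the path do the two structures sit? The transition state is early in both members.

Where does the step end? Both products have the same ring frame, with the varied group on C2. The reaction energy in electronic energy between the separate, relaxed molecules of the two sides at ωB97M-V/def2-TZVP//B3LYP-D3(BJ)/def2-SVP in the gas phase for the cyclopropyl member, -30.7 kcal/mol, and that for the ethylthio member, -30.1 kcal/mol, are about the same.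

One more pair of barriers remains. The barrier in electronic energy above the separated molecules at B3LYP-D3(BJ)/def2-SVP in the gas phase for the cyclopropyl member, 16.4 kcal/mol, is higher than that for the ethylthio member, 13.2 kcal/mol.

Does the C9-C2 distance at the transition state go along with the barrier here?

In this pair the lower barrier in electronic energy above the separated molecules at ωB97M-V/def2-TZVP//B3LYP-D3(BJ)/def2-SVP in the gas phase goes with the longer C9-C2 distance at the transition state.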